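`Fc1ccc([N:4]=[N+:9]=[N-:7])cc1.CCO[C:6]#[CH:2]>>CCO[c:6]1[n:4](-c2ccc(F)cc2)[n:9][n:7][cH:2]1`

`Fc1ccc([N:4]=[N+:9]=[N-:7])cc1.C[C:6]#[CH:2]>>C[c:6]1[n:4](-c2ccc(F)cc2)[n:9][n:7][cH:2]1`

Each of the two reactions drawn here, read from left to right, is a 1,3-dipolar cycloaddition of an azide to an alkyne.

Both the ethoxy member and the methyl member start from one and the same azide, a benzene ring with fluorine para to the azide chain. That chain is N4, N9 and N7 in a row: N4 is joined to the ring, N9 carries a formal positive charge, and N7, at the free end, carries a formal negative charge. The partner in each reaction is a terminal alkyne with the triple bond C6-C2, and C2 carries a hydrogen in both. In both reactions two bonds form, N4-C6 and N7-C2, joining the two ends of the azide chain to the two alkyne carbons. Neither reaction breaks a bond outright: N4-N9, N9-N7 and C6-C2 all persist in the product as ring bonds. The one group that is changed sits on C6, an atom of the new bond N4-C6. In the ethoxy member C6 carries an ethoxy group, joined through its oxygen, and the partner is ethoxyacetylene; in the methyl member C6 carries a methyl group, and the partner is propyne. Each product has a five-membered ring of N4, N9, N7, C2 and C6, with the fluorophenyl ring on N4, the hydrogen on C2, and the ethoxy or methyl group on C6, next to N4.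

A gap is called only where it is larger than 1.0 kcal/mol; one set of geometries, from B3LYP-D3(BJ)/def2-SVP, serves both levels; the barriers are given in electronic energy, in the gas phase; the two barriers have the same kind of zero: the separated molecules.

For the ethoxy member the barrier at M06-2X/def2-TZVP is 21.4 kcal/mol, for the methyl member it is 22.8 kcal/mol, a gap of 1.4 kcal/mol with the ethoxy member as the lower.

At ωB97M-V/def2-TZVP the barrier is 18.5 kcal/mol for the ethoxy member and 20.3 kcal/mol for the methyl member: the two lie 1.8 kcal/mol apart, and the ethoxy member has the lower barrier.

With the change of level the ethoxy member's barrier moves by -2.9 kcal/mol and the methyl member's by -2.5 kcal/mol; the gap between the two, counted as the methyl member's barrier less the ethoxy member's, changes from +1.4 kcal/mol to +1.8 kcal/mol, by 0.4 kcal/mol.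

Among 510 counted pairs that 385 reactions of the class form, a single barrier moves by a median of 2.6 kcal/mol, the gap of a pair by a median of 0.1 kcal/mol, signs left aside; eight of ten gaps stay within 0.3 kcal/mol; counted over the 275 pairs whose gap is called at M06-2X/def2-TZVP: the same order at ωB97M-V/def2-TZVP in 258, the other order in none, too close to call in 17; this pair is among those counted.

Should a further pair of this class come up, the estimate of the gap at ωB97M-V/def2-TZVP is the gap at M06-2X/def2-TZVP, to within 0.3 kcal/mol in eight cases of ten; the barriers themselves move at least twice as far: 2.6 kcal/mol in the median against 0.1 kcal/mol; these numbers are on the change of level alone, not on how true either level is.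

This pair's own move of the gap, 0.4 kcal/mol, lies beyond the 0.3 kcal/mol that covers eight cases of ten; the order of the two holds, with the ethoxy member the lower at M06-2X/def2-TZVP as at ωB97M-V/def2-TZVP.

How often such an estimate holds was counted on some computed cases of the class; for further cases it may hold less often.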